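Student: How high is the barrier for `C[C:7]12C[CH:4]([O:9][CH2:2]1)[CH2:1]2>>C[C:7]1=[CH:1][CH2:4]C1.[O:9]=[CH2:2]`, and what does the saddle point look like?

Tutor: Let me begin with a forecaster who saw only the structures. The forecaster thought of the step as a fragmentation tied to a shift of a hydrogen between neighbouring carbons. It reasoned that loss of the bridge alone would leave two unsatisfied centres on the four-membered ring. The forecaster argued that the migrating hydrogen would quench one of these centres and that the other could then build the new double bond. Four bonds changing at once in a closed-shell cage should be very costly, the forecaster thought. It reasoned that the opening of the cage, the strong carbonyl bond of the small product and the methyl group would each take something off the cost. On the geometry, the forecaster expected the carbon-oxygen bond to be largely broken at the saddle point. It reasoned that this would leave a carbon short of electrons, toward which the hydrogen would migrate. The hydrogen was expected to be only partly transferred, bridging its two carbons, with its old bond stretched. From broken heavy-atom bonds and a hydrogen in mid-flight the forecaster concluded that the transition state would be central.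

Now read the drawn structures yourself. In the reactant `C[C:7]12C[CH:4]([O:9][CH2:2]1)[CH2:1]2` the bridge made of O9 and C2 spans C4 and C7. C7-C2 breaks and C4-O9 breaks. C1-H1 breaks and C4-H1 forms. The products are `C[C:7]1=[CH:1][CH2:4]C1` and `[O:9]=[CH2:2]`. At the saddle point the reacting atoms form a ring of six atoms.

The data set of Grambow, Pattanaik and Green gives the saddle point and the energies at ωB97X-D3/def2-TZVP: electronic energies in the gas phase, each side as the set optimised it, the molecules of a side together as one complex. Ours, at B3LYP-D3(BJ)/def2-SVP on the set's geometries, are the bond orders (Wiberg, IAO basis), the IAO charges and any energy named at that level. The set checked that the motion of the imaginary mode fits the bonds that change, and it reports no path followed down from the saddle point.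

Take the carbon-oxygen bond as the opening question. The optimised structures show a C4-O9 distance of 1.43 Å in the reactant and a C4-O9 distance of 2.30 Å at the transition state. On this length: the forecast of 2.20 Å for C4-O9 was 0.10 Å too short, which counts as a hit. The bond order tells how far the bond has come: C4-O9 stands at 76% of its change in bond order.

Next comes the hydrogen. Its old bond has a C1-H1 distance of 1.09 Å in the reactant and a C1-H1 distance of 1.38 Å at the transition state. The forecast of 1.25 Å for C1-H1 was 0.13 Å too short, which counts as a hit. The new bond shows a C4-H1 distance of 1.28 Å. In shares of the change, C1-H1 stands at 60% of its change in bond order, and C4-H1 stands at 53% of its change in bond order.

The other bond of the bridge remains. The calculation finds a C7-C2 distance of 1.53 Å in the reactant and a C7-C2 distance of 1.77 Å at the transition state, and C7-C2 stands at 37% of its change in bond order. For the two bridge bonds side by side, at the transition state, C4-O9 is further along than C7-C2. The mode that carries the change appears as a single imaginary frequency of 1160i cm-1.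

Where does that place the saddle point between the two sides? Here on average the four forming and breaking bonds stand at 57% of their change in bond order at the transition state. As for its position, the blind forecast that the transition state would be central holds: this is a central transition state.

Now the energies. The two sides differ by a reaction energy of 21.5 kcal/mol. The way back meets a reverse barrier of 70.4 kcal/mol above the products' complex. In the forward direction the saddle point stands as a 92.0 kcal/mol barrier above the reactant. For this height, the blind forecast of 90.0 kcal/mol for the barrier was 2.0 kcal/mol too low, which counts as a hit.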